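`CC[C:5]#[N+:4][N-:8]C.CC[C:2](C)=[CH2:7]>>CC[C:5]1=[N:4][N:8](C)[C@:2](C)(CC)[CH2:7]1`

`CC[C:5]#[N+:4][N-:8]C.CC(=O)[C:2](C)=[CH2:7]>>CC[C:5]1=[N:4][N:8](C)[C@@:2](C)(C(C)=O)[CH2:7]1`

The two reactions shown share their class: either one, taken from left to right as drawn, is a 1,3-dipolar cycloaddition of a nitrile imine to an alkene.

One group separates these two drawings: the ethyl member has an ethyl group on C2 of the alkene, and the acetyl member has an acetyl group there. On the left-hand side of each reaction stand two separate molecules: the nitrile imine, with its chain C5, N4, N8 and formal charges on N4 and N8, and the alkene, with its double bond C7-C2 and a methylene end at C7. On the right-hand side stands one molecule, with a ring of five atoms: C5, N4, N8, C2 and C7. For both members the right-hand side has two new bonds. C5-C7 forms, joining C5 to the methylene end. N8-C2 forms, joining the methyl-bearing nitrogen to the alkene carbon that holds the changed group. C7-C2 drops to a single bond. C5-N4, triple on the left, is drawn double on the right, and the formal charges are gone. No bond between two atoms is gone altogether. The changed group stands directly on C2, an atom whose bonds change, on both sides: on the left on a carbon of the double bond, on the right on a ring carbon bonded to N8 and C7. In the acetyl member the carbonyl carbon is the atom bonded to C2, and the oxygen stands one atom further off.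

The four reaction energies are electronic energies, computed at B3LYP-D3(BJ)/def2-SVP; lower means more negative or less positive, and a lower member is named only where the two differ by more than 1.0 kcal/mol; either member's reaction energy is a difference between the separate, relaxed molecules of the two sides: right-hand side less left-hand side; reactants and products keep their gas-phase structures, and the solvent model is applied to these in a single-point calculation.

In the gas phase the reaction energy of the ethyl member is -65.4 kcal/mol and that of the acetyl member -63.6 kcal/mol, so that the ethyl member lies 1.8 kcal/mol lower.

The ethyl member's reaction energy in a conductor-like polarizable continuum model of toluene amounts to -64.5 kcal/mol, the acetyl member's to -62.6 kcal/mol: the ethyl member is lower in reaction energy by 1.9 kcal/mol.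

Subtracting the ethyl member's reaction energy from the acetyl member's gives the energy of a formal exchange: the acetyl member's reaction forwards, the ethyl member's backwards.

The step from the gas phase to the conductor-like model of toluene changes the reaction energy of the ethyl member by +0.9 kcal/mol and that of the acetyl member by +1.0 kcal/mol; the difference was +1.8 kcal/mol and becomes +1.9 kcal/mol: a change of 0.1 kcal/mol.

Within the class (149 counted pairs from 178 reactions), this change of medium shifts a reaction energy by 0.7 kcal/mol and the difference within a pair by 0.4 kcal/mol, median sizes; in eight pairs out of ten the difference changes by at most 0.6 kcal/mol; for the 101 pairs that can be ranked in the gas phase, the ranking in the conductor-like model of toluene is the same in 92, reversed in none and too close to call in 9; that count includes this pair.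

For one more pair from the class, the difference in the conductor-like model of toluene can be put equal to the one in the gas phase, a rule that is off by 0.6 kcal/mol or less eight times out of ten; the ranking is kept in 92 of 101 ranked pairs; one reaction energy alone shifts by 0.7 kcal/mol in the median, more than the 0.4 kcal/mol of a difference but short of double; agreement between the two settings is counted; the accuracy of the continuum model is a separate matter.

The rule, applied to this pair, misses by 0.1 kcal/mol, within the 0.6 kcal/mol allowed; the ethyl member stays the lower member, in the gas phase and in the conductor-like model of toluene.

How often such an estimate holds was counted on some computed cases of the class; for further cases it may hold less often.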